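`C1[CH:4]=[CH:7][CH:1]=[CH:2]1.COC(=O)[C:8](OC(C)=O)=[CH2:6]`

The ring in which the bonds change holds six atoms, C2, C1, C7, C4, C6 and C8, in the step `C1[CH:4]=[CH:7][CH:1]=[CH:2]1.COC(=O)[C:8](OC(C)=O)=[CH2:6]>>COC(=O)[C@@:8]1(OC(C)=O)[C@@H:2]2C[C@@H:4]([CH:7]=[CH:1]2)[CH2:6]1`. As drawn, from left to right, this step is a Diels-Alder reaction. Partner A is `[CH:7]1=[CH:4]C[CH:2]=[CH:1]1`, which bears C1, C2, C4 and C7, and partner B is `[CH2:6]=[C:8](OC(C)=O)C(=O)OC`, which bears C6 and C8. Reading off the drawing, C4-C6 and C2-C8 form as new bonds. C7-C1 rises to a double bond, while C4-C7, C1-C2 and C6-C8 each drop to a single bond. C8 bears the methoxycarbonyl group and an acetoxy group, and C6 is a methylene end, so the two ends of the double bond in partner B differ. The ring methylene carbon of partner A stays outside the six atoms and ends up as a bridge between C2 and C4. How long are the two new bonds at the saddle point, how far has each come, and which partner gives electrons?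

The path has a single stage. The saddle point, endo in shape, has a single imaginary frequency of 442i cm-1 and shows C4-C6 at 2.09 Å and C2-C8 at 2.39 Å at the transition state. The charges are IAO charges and the bond orders are of Wiberg's kind, in the IAO basis. In these terms, C4-C6 has covered 46% of the way to its product bond order at the transition state, and C2-C8 has covered 28% of the way to its product bond order. What of the bonds that change between single and double in the drawing? The saddle point has C7-C1 with a bond order of 1.42, and C6-C8 with a bond order of 1.41. For the position along the path, the saddle point is early. Which way does the charge run? Partner A has given up 0.15 e of charge at the transition state, and partner B has taken up 0.15 e of charge at the transition state. Between the frontier orbitals of the two partners, the gap from the HOMO of partner B to the LUMO of partner A at B3LYP-D3(BJ)/def2-SVP, 6.9 eV, is larger than the gap from the HOMO of partner A to the LUMO of partner B at B3LYP-D3(BJ)/def2-SVP, 4.6 eV.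

What does bending each partner cost, and how high is the barrier? The setting, unless another is named: electronic energy, B3LYP-D3(BJ)/def2-SVP, the gas phase, with a barrier measured from the separated molecules. In that balance, the 16.3 kcal/mol of electronic energy to distort partner A, the 11.4 kcal/mol of electronic energy to distort partner B and the electronic interaction energy of -19.8 kcal/mol between them add up to the barrier of 7.9 kcal/mol in electronic energy above the separated molecules at B3LYP-D3(BJ)/def2-SVP in the gas phase. As to the choice of method, with the saddle point and the minima on both sides kept as optimised at B3LYP-D3(BJ)/def2-SVP, the barrier in electronic energy above the separated molecules in the gas phase comes to 7.9 kcal/mol at B3LYP-D3(BJ)/def2-SVP, 12.4 kcal/mol at B3LYP-D3(BJ)/def2-TZVP, 13.9 kcal/mol at M06-2X/def2-TZVP and 5.5 kcal/mol at PBE0-D3(BJ)/def2-SVP. The step itself comes with a -29.9 kcal/mol reaction energy in electronic energy between the separate, relaxed molecules of the two sides at B3LYP-D3(BJ)/def2-SVP in the gas phase.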